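We start with what is drawn on the left, `CCO[C:6]1=[CH:3][CH:9]=[CH:5][C@@H:8]1[SiH:7](C)C`. The ring has five carbons. C8 is the saturated ring carbon, and it carries Si7, which bears two methyl groups and a hydrogen. C6, its ring neighbour, carries the ethoxy group and has a double bond to C3, and C9 has a double bond to C5. We write the whole step as `CCO[C:6]1=[CH:3][CH:9]=[CH:5][C@@H:8]1[SiH:7](C)C>>CCO[C@@:6]1([SiH:7](C)C)[CH:3]=[CH:9][CH:5]=[CH:8]1`.

The step drawn here, read from left to right, is a [1,5]-sigmatropic shift of a silyl group around a cyclopentadiene ring.

Si7-C8 breaks and Si7-C6 forms. C8-C5 rises to a double bond and C3-C9 rises to a double bond. C6-C3 drops to a single bond and C9-C5 drops to a single bond. C6 then holds both the ethoxy group and the silyl group.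

What height should we put on this climb? The forecaster reasoned that a silyl group should migrate readily because its long, weak bonds to carbon would let silicon bridge C6 and C8. The forecaster expected a low barrier. The ethoxy group on C6 was thought to ease the silicon transfer. For the energy of the step, the forecaster argued that the ethoxy group would lose its conjugation with the diene once C6 became saturated. It thought that silicon on the oxygen-bearing carbon would repay part of that loss. It concluded that the loss should dominate and that the shift should be uphill.

Now we fix our convention: energies are given in electronic energy at ωB97M-V/def2-TZVP//B3LYP-D3(BJ)/def2-SVP in the gas phase, unless something else is named, and a barrier is counted from the reactant at its lowest located minimum. For the climb to the saddle point, the calculation gives a 19.3 kcal/mol barrier in electronic energy above the reactant at its lowest located minimum at ωB97M-V/def2-TZVP//B3LYP-D3(BJ)/def2-SVP in the gas phase. As for the height of this climb, the blind forecast of 14.0 kcal/mol for the barrier in electronic energy above the reactant at its lowest located minimum at ωB97M-V/def2-TZVP//B3LYP-D3(BJ)/def2-SVP in the gas phase lies 5.3 kcal/mol under the calculated value.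

Let us walk through the kinds of energy. With zero-point energy included, we write an 18.9 kcal/mol barrier in electronic energy with zero-point energy above the reactant at its lowest located minimum at ωB97M-V/def2-TZVP//B3LYP-D3(BJ)/def2-SVP in the gas phase. The enthalpy entry on the board is an 18.5 kcal/mol barrier in enthalpy above the reactant at its lowest located minimum at ωB97M-V/def2-TZVP//B3LYP-D3(BJ)/def2-SVP in the gas phase. Next to it we put a 19.7 kcal/mol barrier in free energy (harmonic, 1 atm) above the reactant at its lowest located minimum at ωB97M-V/def2-TZVP//B3LYP-D3(BJ)/def2-SVP in the gas phase. The treatment of low modes after Grimme places each vibration's entropy between that of a harmonic oscillator and that of a free rotor, the softer vibration lying closer to the rotor, while zero-point energy and enthalpy stay harmonic. With that treatment we have a 19.5 kcal/mol barrier in free energy (low modes after Grimme, 1 atm) above the reactant at its lowest located minimum at ωB97M-V/def2-TZVP//B3LYP-D3(BJ)/def2-SVP in the gas phase. Changing the standard state, we write a 19.7 kcal/mol barrier in free energy (harmonic, 1 M) above the reactant at its lowest located minimum at ωB97M-V/def2-TZVP//B3LYP-D3(BJ)/def2-SVP in the gas phase. The Grimme entry for that standard state is a 19.5 kcal/mol barrier in free energy (low modes after Grimme, 1 M) above the reactant at its lowest located minimum at ωB97M-V/def2-TZVP//B3LYP-D3(BJ)/def2-SVP in the gas phase.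

Now we hold the structures and change the method: keeping the structures of the saddle point and of the minima on both sides as B3LYP-D3(BJ)/def2-SVP gave them, the barrier in electronic energy above the reactant at its lowest located minimum in the gas phase is 21.1 kcal/mol at B3LYP-D3(BJ)/def2-SVP, 21.7 kcal/mol at B3LYP/6-31G(d), 18.9 kcal/mol at M06-2X/6-311+G(d,p), 19.1 kcal/mol at PBE0-D3(BJ)/def2-SVP and 19.3 kcal/mol at ωB97M-V/def2-TZVP. We take the shifts one at a time. Set against B3LYP-D3(BJ)/def2-SVP, B3LYP/6-31G(d)//B3LYP-D3(BJ)/def2-SVP moves the barrier, counted from the reactant at its lowest located minimum, by 0.7 kcal/mol, which counts as about the same, both in electronic energy in the gas phase. Turning to the next method, set against B3LYP-D3(BJ)/def2-SVP, M06-2X/6-311+G(d,p)//B3LYP-D3(BJ)/def2-SVP lowers the barrier, counted from the reactant at its lowest located minimum, by 2.2 kcal/mol, both in electronic energy in the gas phase. For the last of the three, set against B3LYP-D3(BJ)/def2-SVP, PBE0-D3(BJ)/def2-SVP//B3LYP-D3(BJ)/def2-SVP lowers the barrier, counted from the reactant at its lowest located minimum, by 1.9 kcal/mol, both in electronic energy in the gas phase.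

Where does the step lead? We find a 13.2 kcal/mol reaction energy in electronic energy between the minima at the two ends of the path at ωB97M-V/def2-TZVP//B3LYP-D3(BJ)/def2-SVP in the gas phase. The geometry's own method gives a 13.9 kcal/mol reaction energy in electronic energy between the minima at the two ends of the path at B3LYP-D3(BJ)/def2-SVP in the gas phase. The calculation also has an 11.7 kcal/mol reaction energy in electronic energy between the separate, relaxed molecules of the two sides at ωB97M-V/def2-TZVP//B3LYP-D3(BJ)/def2-SVP in the gas phase. The blind forecast of 4.0 kcal/mol for the reaction energy in electronic energy between the separate, relaxed molecules of the two sides at ωB97M-V/def2-TZVP//B3LYP-D3(BJ)/def2-SVP in the gas phase lies 7.7 kcal/mol under the calculated value.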